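Read from the structures, `[CH:5]#[N+:6][NH-:3].C[C:8](C1CCCC1)=[CH2:4]>>C[C@:8]1(C2CCCC2)[NH:3][N:6]=[CH:5][CH2:4]1` asks for two new bonds, C5-C4 and N3-C8. No bond is drawn as breaking outright. C5-N6, drawn triple on the left, is drawn double on the right, and C4-C8 drops to a single bond. C4 is the methylene end of the alkene, and C8 carries the methyl group and the cyclopentyl ring. On the other partner, C5, N6 and N3 form an open chain of three atoms: N6 bears a formal positive charge, and N3, which keeps its hydrogen, bears a formal negative one. The new bonds tie the two ends of that chain to the two alkene carbons, and a five-membered ring closes that holds C8, N3, N6, C5 and C4. The drawn product carries no formal charge.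

The step drawn here, read from left to right, is a 1,3-dipolar cycloaddition of a nitrile imine to an alkene.

At the saddle point the reacting atoms form a ring of five atoms. That structure and the minima on both sides were optimised at B3LYP-D3(BJ)/def2-SVP, and every other level discussed here is a single point on those structures. How high is the barrier to this step, and how far does the number differ from level to level? Unless something else is named, barriers are counted from the separated molecules and given in electronic energy, in the gas phase, at B3LYP-D3(BJ)/def2-SVP.

Three further levels are available. The first two share one functional and differ in basis set, and the third has another functional on the basis set of the second. For the first of them, from B3LYP-D3(BJ)/def2-SVP to M06-2X/6-31G(d)//B3LYP-D3(BJ)/def2-SVP the barrier, counted from the separated molecules, rises by 1.6 kcal/mol; both barriers are in electronic energy in the gas phase. For the second, from B3LYP-D3(BJ)/def2-SVP to M06-2X/def2-TZVP//B3LYP-D3(BJ)/def2-SVP the barrier, counted from the separated molecules, rises by 5.3 kcal/mol; both barriers are in electronic energy in the gas phase. For the third, from B3LYP-D3(BJ)/def2-SVP to ωB97M-V/def2-TZVP//B3LYP-D3(BJ)/def2-SVP the barrier, counted from the separated molecules, rises by 3.8 kcal/mol; both barriers are in electronic energy in the gas phase.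

Now the barriers themselves, in the same order. In the calculation, keeping the structures of the saddle point and of the minima on both sides as B3LYP-D3(BJ)/def2-SVP gave them, the barrier in electronic energy above the separated molecules in the gas phase is 4.7 kcal/mol at B3LYP-D3(BJ)/def2-SVP, 6.3 kcal/mol at M06-2X/6-31G(d), 10.0 kcal/mol at M06-2X/def2-TZVP and 8.5 kcal/mol at ωB97M-V/def2-TZVP.

Now the reaction energies. The level of the geometry assigns the step a -64.2 kcal/mol reaction energy in electronic energy between the separate, relaxed molecules of the two sides at B3LYP-D3(BJ)/def2-SVP in the gas phase. Next comes a -73.8 kcal/mol reaction energy in electronic energy between the separate, relaxed molecules of the two sides at M06-2X/6-31G(d)//B3LYP-D3(BJ)/def2-SVP in the gas phase. The third entry is a -66.0 kcal/mol reaction energy in electronic energy between the separate, relaxed molecules of the two sides at M06-2X/def2-TZVP//B3LYP-D3(BJ)/def2-SVP in the gas phase. The fourth is a -69.4 kcal/mol reaction energy in electronic energy between the separate, relaxed molecules of the two sides at ωB97M-V/def2-TZVP//B3LYP-D3(BJ)/def2-SVP in the gas phase.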